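Which bonds does the step `[N-:4]=[N+:7]=[O:3].CC(C)[C:1]#[C:2]C>>CC(C)[c:1]1[n:4][n:7][o:3][c:2]1C` make and break, and what stands at its reacting atoms?

The step drawn here, read from left to right, is a 1,3-dipolar cycloaddition of nitrous oxide to an alkyne.

Two bonds have to be made, O3-C2 and N4-C1, and no atom leaves its partner. On the left stand two molecules. Nitrous oxide is an open chain of three atoms, with the negative formal charge on the end atom N4 and the positive one on the central N7; O3, the other end of the chain, is bonded to N7 alone. The alkyne has its triple bond between C1 and C2, with an isopropyl group on C1 and a methyl group on C2. On the right stands one molecule with no formal charges, built on a ring of five atoms in the sequence C1, N4, N7, O3, C2. In that ring O3-N7 drops to a single bond, and the triple bond C2-C1 is gone, with C2 and C1 still bonded to each other as ring neighbours.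

One set of geometries, optimised at B3LYP-D3(BJ)/def2-SVP, serves both levels; all energies are electronic energies in the gas phase; by reaction energy is meant the difference between the separate, relaxed molecules of the two sides.

For this step the calculation gives a reaction energy of -40.3 kcal/mol at B3LYP/def2-SVP and of -45.4 kcal/mol at B3LYP-D3(BJ)/def2-SVP, a shift of -5.1 kcal/mol.

Among the 119 steps counted for this class, the shift has a median of -4.3 kcal/mol, eight of ten from -6.0 kcal/mol to -3.9 kcal/mol; this step, one of those counted, lies inside that span.

On a further step of the class, its reaction energy at B3LYP/def2-SVP less 4.3 kcal/mol stands for the one at B3LYP-D3(BJ)/def2-SVP; 1.7 kcal/mol is the margin, as far as that span reaches from the median; such a margin covers the move from one level to the other and says nothing of the error left at the second.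

Applied to this step, the rule turns -40.3 kcal/mol into -44.6 kcal/mol (less 4.3 kcal/mol), where B3LYP-D3(BJ)/def2-SVP gives -45.4 kcal/mol, 0.8 kcal/mol away, inside the margin; taken over unchanged, the value at B3LYP/def2-SVP would lie 5.1 kcal/mol from the one at B3LYP-D3(BJ)/def2-SVP.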